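The forecaster could see the drawn structures, the list of bonds that change, the level and the medium; it could see no number of the calculation. The reactant is `C[CH:9](O)/[C:1](N)=[C:7](/O)[NH2:8]`, and the products are `[H]/[N:8]=[C:7](O)/[C:1](N)=[C:9](/C)O` and `[H][H]`. C9 carries a methyl group, a hydroxyl group and H9. C1 carries an amino group. C7 carries a hydroxyl group and N8, and N8 holds H8. Between the reactant and the products, C9-H9 breaks, N8-H8 breaks and H9-H8 forms. In the drawn structures C9-C1 rises to a double bond, C7-C1 drops to a single bond and C7-N8 rises to a double bond. The reacting atoms H9, C9, C1, C7, N8 and H8 form a ring of six atoms at the transition state.

The forecaster reasoned that the hydroxyl and methyl groups on C9 would make H9 hydridic. It reasoned that H8 on the nitrogen would be the acidic partner. The two hydrogens were expected to meet with complementary polarity, which should bring the barrier below that of an all-carbon loss of dihydrogen. The forecaster held that breaking two sigma bonds for dihydrogen and two new pi bonds would still be costly. The forecaster judged that the conjugation present in the reactant would only be extended in the product, so it expected a product-like saddle point. The bond between the two hydrogens should then be close to its final length. The bond from nitrogen to H8 was expected to be stretched beyond its normal length.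

The geometry comes before the energies. The calculation gives 0.99 Å for H9-H8 and 1.70 Å for C9-H9 and 1.33 Å for N8-H8 at the transition state. For what follows, by bond order is meant the Wiberg bond order in the IAO basis, by charge the IAO charge, at B3LYP-D3(BJ)/def2-SVP on the data set's geometries. The calculation gives an H9-H8 bond order of 0.46 at the transition state, a C9-H9 bond order of 0.31 and an N8-H8 bond order of 0.45. On how much of its change each has made: C9-H9 has made 67% of its change in bond order, and N8-H8 has made 49% of its change in bond order. For the new bond, H9-H8 has made 46% of its change in bond order. Over the three bonds, the three forming and breaking bonds have made 54% of their change in bond order on average. The carbon and nitrogen frame shows a C9-C1 bond order of 1.32, a C7-C1 bond order of 1.28 and a C7-N8 bond order of 1.43. The polarity of the two hydrogens can be read from the charges: the calculation gives a charge of -0.16 e on H9 and a charge of 0.14 e on H8. The atoms that hold them show a charge of 0.22 e on C9 and a charge of -0.47 e on N8.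

The question of height remains. For the energies, the level is B3LYP-D3/TZVP in the gas phase and the energies are given in electronic energy, unless something else is named; a barrier is counted from the reactant as the data set optimised it on its own. The energies are the RGD1 data set's own, at B3LYP-D3/TZVP; the set assigned the saddle point to this reaction with a trained classifier and reports no path followed from it at a DFT level; bond orders and charges are ours, at B3LYP-D3(BJ)/def2-SVP on the data set's geometries. The calculation gives a 59.9 kcal/mol barrier in electronic energy at B3LYP-D3/TZVP in the gas phase (above the reactant as the data set optimised it on its own). Between the two sides it gives a reaction energy of 17.0 kcal/mol in electronic energy at B3LYP-D3/TZVP in the gas phase (between the molecules of the two sides, each as the data set optimised it on its own). For the back reaction it gives a reverse barrier of 42.8 kcal/mol in electronic energy at B3LYP-D3/TZVP in the gas phase (above the separate products, each as the data set optimised it on its own).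

The verdicts come item by item. On the height: the blind forecast of 52.0 kcal/mol for the barrier in electronic energy at B3LYP-D3/TZVP in the gas phase (above the reactant as the data set optimised it on its own) came out 7.9 kcal/mol too low. On the bond between the two hydrogens: the blind forecast of 0.95 Å for H9-H8 at the transition state came out 0.04 Å too short, which counts as a hit. On the bond from nitrogen: the forecast of 1.35 Å for N8-H8 came out 0.02 Å too long, which counts as a hit. On the position of the saddle point: the blind forecast that the transition state would be late does not hold: the transition state is central.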